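`N#Cc1ccc([C:6]2=[C:3](C#N)[C@@H:8]3O[C@H:7]2[CH:2]=[CH:5]3)cc1`

Bonds to track by label, from C7-C6 and C8-C3 on, in this reaction: `N#Cc1ccc([C:6]2=[C:3](C#N)[C@@H:8]3O[C@H:7]2[CH:2]=[CH:5]3)cc1>>N#Cc1ccc([C:6]#[C:3]C#N)cc1.o1[cH:7][cH:2][cH:5][cH:8]1`. As drawn, from left to right, this step is a retro-Diels-Alder loss of an alkyne from a 7-oxanorbornadiene to a furan.

C7-C6 and C8-C3 are the two bonds that break. No bond forms between atoms that were unbonded in the reactant; every other change sits on a bond already there. The reactant, `N#C[C:3]1=[C:6](c2ccc(C#N)cc2)[C@@H:7]2[CH:2]=[CH:5][C@H:8]1O2`, is a bicycle with two bridgehead carbons, C7 and C8. Each bridgehead carries one hydrogen and is a stereocentre. Three bridges link them: a single oxygen, the two-carbon unit C2-C5 with its double bond, and the two-carbon unit C6-C3 with its double bond. C7 is joined to C2 and C6, and C8 to C5 and C3, so the six carbons form a six-membered ring with the oxygen spanning it. The substituents are all on one side: C6 carries a para-cyanophenyl group and C3 a cyano group, while C2 and C5 carry one hydrogen each. The two ends of C3-C6 therefore bear different groups, and the C2-C5 bridge bears none.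

Two molecules come out. In `N#C[C:3]#[C:6]c1ccc(C#N)cc1`, C3-C6 rises to a triple bond, and C3 keeps its cyano group and C6 its aryl group, each carbon now having lost its link to the bicycle. In `[cH:5]1[cH:2][cH:7]o[cH:8]1`, the five-membered ring of the oxygen, C7, C2, C5 and C8 stays; C7-C2 and C5-C8 rise to double bonds, C2-C5 drops to a single bond, and C7 and C8 are stereocentres no longer.

Gas phase, electronic energies, barriers from the reactant at its lowest located minimum; the geometries come from B3LYP-D3(BJ)/def2-SVP. +6.8 kcal/mol: by so much this step's barrier moves from B3LYP-D3(BJ)/def2-SVP, 32.8 kcal/mol, to ωB97M-V/def2-TZVP, 39.6 kcal/mol. The 153 steps of its class computed alike show +5.4 kcal/mol in the median for that change, eight of ten between +3.9 kcal/mol and +7.1 kcal/mol: this step lies inside that span. What to allow for on a next step of this class computed alike: 1.7 kcal/mol around the barrier at B3LYP-D3(BJ)/def2-SVP with the class's median added, as in eight of ten or more of these steps. Held against this step: the sum, 38.2 kcal/mol, lies 1.4 kcal/mol from the barrier at ωB97M-V/def2-TZVP, 39.6 kcal/mol: inside the allowance.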